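Student: How high is the barrier for this step, and what do the new bonds look like at the saddle point?

Tutor: Begin with the drawn structures: `c1(ccc(Nc2cc(Nc3c(C)cc(cc3C)/[CH:7]=[CH:3]/C#N)ccc2F)cc1)C#N.[CH:2]1[CH:1]=[CH:6]C[CH:9]=1>>Cc1cc(cc(c1Nc1ccc(c(c1)Nc1ccc(cc1)C#N)F)C)[C@@H:7]1[C@@H:3](C#N)[C@H:6]2C[C@@H:9]1[CH:2]=[CH:1]2`

Read the left side slowly. In the substrate, C7 and C3 are joined by a double bond. C3 bears the cyano group, and C7 bears a benzene ring that also carries two methyl groups and an amino nitrogen. The cyclopentadiene is a ring of five carbons. In it, C9 is double bonded to C2, C1 is double bonded to C6, and C2-C1 is a single bond. On the right side, C7-C9 and C3-C6 are new bonds. C7-C3, C9-C2 and C1-C6 drop to single bonds, and C2-C1 rises to a double bond.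

This is a Diels-Alder reaction.

Now take the forecast. The forecaster had the structures, the bonds that change, the method and the questions, and no number. The forecaster reasoned that the cyclopentadiene would be a very reactive diene. It reasoned that its ring would hold the ends close together in the required geometry. The forecaster judged the substrate a less favourable partner. It expected the large aryl group on C7 to count against the alkene. It expected part of the conjugation between that ring and the double bond to be lost at the saddle point. The forecaster thought the amino group would push electron density toward the cyano group and weaken the alkene as an acceptor. The forecaster concluded that all of these would raise the barrier. It expected contact between the aryl ring and the diene to give back a little in the gas phase.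

For the lengths, the forecaster reasoned that the cyano group would make C7 the electrophilic end. It expected the aryl group to reinforce this and to favour a shorter C7-C9. The forecaster argued that the size of the group at C7 would push toward C3-C6 advancing. It thought that benzylic stabilization from bonding at C3 would push the same way. The forecaster concluded that these effects would partly cancel, with C7-C9 slightly shorter than C3-C6.

Now the calculation. Coordinates and energies were obtained with the neural network potential OrbMol v2. The potential was trained to match ωB97M-V/def2-TZVPD. Energies and geometries both carry a correction from a small network trained on similar steps at the potential's target DFT level. The measure is gas-phase electronic energy, from the separate molecules.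

For this step the calculation arrives at a 13.7 kcal/mol barrier. The blind forecast of 19.0 kcal/mol for the barrier lies 5.3 kcal/mol over the calculated value. The step as a whole comes with an energy change of -27.9 kcal/mol between the separated, relaxed molecules of the two sides. One initial conformer stands behind the barrier.

Next, the bonds themselves. Charges and Wiberg bond orders come from GFN2-xTB. The saddle point has C7-C9 with a bond order of 0.32 at the saddle and C3-C6 with a bond order of 0.31. The old alkene appears as C7-C3 with a bond order of 1.41. The ring of the cyclopentadiene contributes C9-C2 with a bond order of 1.46, C2-C1 with a bond order of 1.40 and C1-C6 with a bond order of 1.47. Across the two molecules, the substrate has taken up electron density at the transition state, and the cyclopentadiene has given up electron density at the transition state.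

That leaves the distances. The product structure has a C7-C9 length of 1.56 Å in the path's last minimum and C3-C6 measuring 1.57 Å in the path's last minimum. The saddle point has a C7-C9 distance of 2.20 Å. The forecast of 2.21 Å for C7-C9 is 0.01 Å longer than the calculated value. For the other new bond, the saddle point has C3-C6 of length 2.21 Å in the transition structure. The forecast of 2.29 Å for C3-C6 is 0.08 Å longer than the calculated value. The nitrile group on the alkene lies away from the diene (exo), and the other approach is not told here.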